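Which bonds have to be made and which have to change when the two partners of `C[CH:5]=[C:9]=O.C1COC(C[CH:1]=[O:4])O1>>C[C@@H:5]1[C:9](=O)[O:4][C@H:1]1CC1OCCO1` meet? C5-C1 forms, and C9-O4 forms. C5-C9 drops to a single bond, and C1-O4 drops to a single bond. No atom departs: the product holds every atom of both partners.

What are the partners? One is `C[CH:5]=[C:9]=O`, a short cumulated chain in which C9 stands between C5 and an oxygen atom, with a double bond to each. The other is `C1COC(C[CH:1]=[O:4])O1`, an aldehyde in which C1 carries O4 by a double bond.

What do they give? The product is `C[C@@H:5]1[C:9](=O)[O:4][C@H:1]1CC1OCCO1`. Its central ring has four members. Going round that ring, C5 is joined to C9, C9 to O4, O4 to C1, and C1 back to C5. The oxygen atom that began on C9 stays there as a carbonyl oxygen, outside the ring.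

As drawn, from left to right, this step is a [2+2] cycloaddition of a ketene with a carbonyl compound to a beta-lactone.

What sits on the reacting atoms? C5 bears a methyl group and one hydrogen, and both stay on it in the product. C9 bears no group at all beyond its oxygen atom and its bond to C5. O4 is a terminal atom in the aldehyde, joined to C1 alone. C1 bears one hydrogen and a methylene group, and that methylene group leads on to an acetal carbon.

What is that acetal carbon part of? It belongs to a dioxolane ring, which has five members: three carbons and two oxygens. The acetal carbon is joined to both oxygens, and it stands two bonds away from C1. None of the bonds of this ring appears among those that change, and the ring passes into the product as it was, still hanging from C1 through the methylene group.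

What is new at C5 and C1 in the product? Each now carries four different neighbours, and the product is drawn with a defined configuration at both centres.

A bond's progress is the share made of its change in Wiberg bond order from end to end of the path; the energies, electronic, in the gas phase, at B3LYP-D3(BJ)/def2-SVP, count from the complex of the two partners.

The barrier comes to 23.1 kcal/mol, the reaction energy to -29.3 kcal/mol.

The saddle point in numbers: C5-C1 2.37 Å (bond order 0.31) and C9-O4 1.74 Å (bond order 0.48).

On the mean the two forming bonds have come 38% of their way at the saddle point; the 342 steps of its class computed alike show a median of 34%, eight of ten between 29% and 41%: this step lies inside that span.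

These steps split at their median reaction energy, -30.7 kcal/mol: the more downhill half has its saddle points at a median of 32%, the other half at 36%: 4 points apart, the more downhill half the less far along, but step by step the tie is weak (a correlation of +0.33 between reaction energy and progress; under +0.50): in this class the two halves do not part clearly; this step is of the less downhill half.

Beside two other classes computed alike, from the most downhill on, each with its median reaction energy and the median of how far the bonds have come at its saddle points: a Curtius rearrangement, 165 steps: -47.7 kcal/mol, 35%; this step's class, 342 steps: -30.7 kcal/mol, 34%; a [1,5]-sigmatropic hydrogen shift, 508 steps: -3.4 kcal/mol, 49%.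

A next step of this step's class has 7 points to allow for around the class's median: eight of ten or more of its steps keep within that. At the more reliable ωB97M-V/def2-TZVP the median reaction energy for the Curtius rearrangement would be about -56 kcal/mol in place of -47.7 kcal/mol.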